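Question: how does `COC(=O)C#N` give up carbon monoxide, in what sequence do its bonds change, and how high is the barrier?

Start from the labelled reaction, `C[O:3][C:5](=[O:9])[C:6]#N>>[O+:9]#[C-:5].C[O:3][C:6]#N`. The carbonyl carbon C5 sits in the middle of the molecule. It carries the carbonyl oxygen O9, the methoxy oxygen O3 and the cyano carbon C6. O3 bears a methyl group, and C6 is joined by a triple bond to the nitrogen. In the products C5 and O9 leave as `[C-:5]#[O+:9]`, and O3 is attached to C6 in `C[O:3][C:6]#N`. Reading the two sides against each other, O3-C6 forms, C5-C6 breaks and O3-C5 breaks. The atoms O3, C5 and C6 make up a ring of three at the transition state, and O9 stands outside it. The methyl group and the nitrogen keep their partners throughout.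

What would one expect from these structures alone? The forecaster pictured a shift of the methoxy oxygen from the carbonyl carbon to the cyano carbon. It reasoned that the strong bond of the departing carbon monoxide should help the step along. It thought that the cyano carbon would be a receptive end for the migrating oxygen. Against this the forecaster reasoned that the tight cyclic arrangement and the lost conjugation of the ester would cost energy, and it expected the cyanate product to lie high. A demanding barrier was therefore expected. On the sequence, the forecaster argued that the oxygen shift should come first, and it thought that the carbon-carbon bond would stretch only once the oxygen bridges the two carbons. The forecaster concluded that O3-C5 would change before C5-C6. It judged the bridged arrangement to be a recognisable waypoint, so it expected a path in two stages through a single saddle. That saddle was expected to be central.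

Now follow the path itself. Two conventions are needed: unless something else is named, an energy here is an electronic energy at B3LYP-D3(BJ)/def2-SVP in the gas phase, and a barrier is counted from the minimum at the reactant end of the path; and the bond orders are of Wiberg's kind, in the IAO basis and the charges are IAO charges.

The place to look at is the top of the profile, where the three ring bonds can be set side by side: at 39% of the stretch of the path in which the bonds change the electronic energy at B3LYP-D3(BJ)/def2-SVP in the gas phase is 72.7 kcal/mol above the minimum at the reactant end of the path, with O3-C6 at 1.63 Å (bond order 0.53), C5-C6 at 1.42 Å (1.06), O3-C5 at 1.91 Å (0.37). The climb comes out as a barrier of 72.7 kcal/mol in electronic energy above the minimum at the reactant end of the path at B3LYP-D3(BJ)/def2-SVP in the gas phase. A single-point energy on the same geometry gives a barrier of 74.9 kcal/mol in electronic energy above the minimum at the reactant end of the path at ωB97M-V/def2-TZVP//B3LYP-D3(BJ)/def2-SVP in the gas phase. On the height, the blind forecast of 55.0 kcal/mol for the barrier in electronic energy above the minimum at the reactant end of the path at B3LYP-D3(BJ)/def2-SVP in the gas phase lies 17.7 kcal/mol under the calculated value.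

Where on the path does this saddle stand? The blind forecast that the transition state would be central does not hold: judged by how far the bond changes have come, the transition state is early.

Next comes the question of sequence among the ring bonds. Along the path O3-C6 lags behind O3-C5, and along the path C5-C6 lags behind O3-C6. For the two breaking bonds, the blind forecast that O3-C5 would change before C5-C6 along the path holds: along the path O3-C5 changes before C5-C6.

As for the form of the path: the forecast that the path would run in two stages does not hold: the path runs in one stage.

What remains is the product end, where the thing to look at is the distance of C5 from its two former neighbours and the new link of O3: at 99% of the stretch of the path in which the bonds change the electronic energy at B3LYP-D3(BJ)/def2-SVP in the gas phase is 32.9 kcal/mol above the minimum at the reactant end of the path, with O3-C6 at 1.29 Å (bond order 1.14), C5-C6 at 2.29 Å (0.08), O3-C5 at 2.47 Å (0.04).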